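A: The forecaster saw the structures, the bonds that change, the level and the medium; it saw no number of the calculation. The step as drawn is `c1ccc([C:1](/[CH:6]=[CH:9]\[CH3:3])=[O:2])cc1>>c1ccc(/[C:1](=[CH:6]/[CH:9]=[CH2:3])[OH:2])cc1`.

B: What kind of step is that?

A: The step drawn here, read from left to right, is a [1,5] sigmatropic shift of hydrogen from a methyl group, cis to the carbonyl group, to the oxygen of an enone or enal, giving a dienol.

B: Read me the atoms.

A: H3 sits on the methyl carbon C3 in the enone and on O2 in the dienol. H3-C3 breaks and H3-O2 forms. C3-C9 rises to a double bond and C9-C6 drops to a single bond. C6-C1 rises to a double bond and C1-O2 drops to a single bond. The phenyl ring stays on C1 on both sides.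

B: With only that drawing, what would one reason about the height of the step?

A: The forecaster reasoned that the step was allowed. It reasoned that the step would still have its price because it mistook the carbon-hydrogen bond at C3, which is in fact allylic, for an ordinary unactivated one. It also thought that the oxygen would accept hydrogen well and lower the barrier. The phenyl ring was thought to do little to the barrier.

B: And the look of the transition state?

A: The forecaster judged the step uphill since the dienol should be less stable than the ketone. It concluded that the transition state should resemble the product. It expected H3 to stand further from C3 than from O2, with the carbon-hydrogen bond well stretched and the oxygen-hydrogen bond already fairly short.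

B: What did it commit to in the end?

A: The forecaster guessed a barrier, a distance for each of the two bonds to H3, and a late transition state.

B: Now the calculation. How high is the step?

A: Here the level is M06-2X/def2-TZVP//B3LYP-D3(BJ)/def2-SVP in the gas phase, energies are told in electronic energy and a barrier is measured from the minimum at the reactant end of the path, save where something else is named. The climb comes out as a 29.5 kcal/mol barrier in electronic energy above the minimum at the reactant end of the path at M06-2X/def2-TZVP//B3LYP-D3(BJ)/def2-SVP in the gas phase. The blind forecast of 33.0 kcal/mol for the barrier in electronic energy above the minimum at the reactant end of the path at M06-2X/def2-TZVP//B3LYP-D3(BJ)/def2-SVP in the gas phase proved 3.5 kcal/mol too high.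

B: And the two ends of the path?

A: Next comes a 7.7 kcal/mol reaction energy in electronic energy between the minima at the two ends of the path at M06-2X/def2-TZVP//B3LYP-D3(BJ)/def2-SVP in the gas phase. The path has a single stage.

B: What does the bond to C3 look like at the top?

A: The path opens with an H3-C3 distance of 1.10 Å at the reactant end of the path. The optimised structure at the top then has an H3-C3 distance of 1.39 Å at the transition state. The forecast of 1.42 Å for H3-C3 proved 0.03 Å too long, which counts as a hit.

B: And the bond to oxygen?

A: That same structure has an H3-O2 distance of 1.25 Å. The forecast of 1.22 Å for H3-O2 proved 0.03 Å too short, which counts as a hit. The path closes with an H3-O2 distance of 0.97 Å at the product end of the path.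

B: How far have the bonds come at the top?

A: The bond orders are of Wiberg's kind, in the IAO basis and the charges are IAO charges, at B3LYP-D3(BJ)/def2-SVP. Around H3 the calculation has an H3-O2 bond order of 0.42 at the transition state beside an H3-C3 bond order of 0.43. Along the carbon chain it has a C3-C9 bond order of 1.38 and a C9-C6 bond order of 1.44. Toward the oxygen stand a C6-C1 bond order of 1.33 and a C1-O2 bond order of 1.39.

B: Put that on a scale from one end of the path to the other.

A: H3-O2 has made 51% of its change in bond order, and H3-C3 has made 55% of its change in bond order. At the transition state, H3-C3 and H3-O2 are about equally far along, with a synchronicity of 0.96 at the transition state. On average the two forming and breaking bonds stand at 53% of their change in bond order at the transition state. The blind forecast that the transition state would be late does not hold: this is a central transition state.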